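Bonds to make and break, read off `[cH:5]1[cH:7][n:10][n:9][cH:8][n:6]1.COC[C:4](C(=O)OC)=[CH2:3]>>COC[C@:4]1(C(=O)OC)[C@@H:8]2[N:9]=[N:10][C@@H:7]([CH:5]=[N:6]2)[CH2:3]1`: C7-C3 forms, C8-C4 forms, and nothing breaks outright; every other change here is a change of bond order.

The step drawn here, read from left to right, is a Diels-Alder reaction of an azine with an alkene.

The azine is `[cH:5]1[cH:7][n:10][n:9][cH:8][n:6]1`, a six-membered ring of three carbons and three nitrogens. Walking round it: C5, C7, N10, N9, C8, N6, and back to C5. Each of the three carbons carries one hydrogen and no other group. N10 and N9 are neighbours, while N6 stands alone between C8 and C5. The two ring carbons that take up new bonds, C7 and C8, have two atoms between them on either side of the ring. C7 has N10 and C5 as neighbours. C8 has N9 and N6, so it stands between two nitrogens.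

The alkene is `[CH2:3]=[C:4](COC)C(=O)OC`. Its double bond runs between C3 and C4. C3 is a methylene end, with two hydrogens and no other group. C4 carries no hydrogen: it bears a methyl ester group, attached through its carbonyl carbon, and a methoxymethyl group. Note to self on the pairing as drawn: the bare methylene end C3 goes to C7, and C4, with both groups on it, goes to C8, the carbon between two nitrogens.

Now the bookkeeping. On the alkene side, C3-C4 drops to a single bond. On the azine side, C7-N10 drops to a single bond, C5-C7 drops to a single bond, N9-C8 drops to a single bond, and C8-N6 drops to a single bond. N10-N9 rises to a double bond, and C5-N6 rises to a double bond.

The product is `COC[C@@:4]1(C(=O)OC)[CH2:3][C@@H:7]2[CH:5]=[N:6][C@H:8]1[N:9]=[N:10]2`, a bicyclic compound with C7 and C8 as its bridgeheads, each still holding its hydrogen. Three bridges of two atoms join them: N10 and N9, C5 and N6, C3 and C4. C3 is now a ring methylene attached to C7. C4 is a quaternary carbon right next to C8, with the ester and methoxymethyl groups on it. Every atom of both reactants is still there in the product.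

A bond's progress is the share made of its change in Wiberg bond order from end to end of the path; the energies, electronic, in the gas phase, at B3LYP-D3(BJ)/def2-SVP, count from the complex of the two partners.

This step's barrier is 22.4 kcal/mol and its reaction energy -5.4 kcal/mol.

The saddle point in numbers: C7-C3 2.04 Å (bond order 0.46) and C8-C4 2.23 Å (bond order 0.34).

The 422 steps of its class, computed alike, have a median of 42% for how far the two forming bonds have come at the saddle point, and eight of ten lie between 39% and 45%; here it is 43% on the mean: this step lies inside that span.

Halved at the median of their reaction energies, -5.7 kcal/mol, these steps show a median of 41% at the saddle points of the more downhill half and of 44% in the other half: in this class the bonds have come less far at the saddle points of the more downhill steps; this step is of the less downhill half.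

Three classes computed alike, in the order of their median reaction energies, each with that median and with the median of how far the bonds have come at its saddle points: a 1,3-dipolar cycloaddition of a nitrile sulfide to a nitrile, 61 steps: -51.8 kcal/mol, 19%; a four-electron ring opening of a 2H-oxete, 237 steps: -27.4 kcal/mol, 49%; this step's class, 422 steps: -5.7 kcal/mol, 42%.

Within 3 points of the median of this step's class: there lie eight of ten or more of its steps, and so much a next step of the class has to allow for; less far the more downhill that next step is. For steps of this kind the more reliable ωB97M-V/def2-TZVP puts the reaction energy about 6 kcal/mol lower than B3LYP-D3(BJ)/def2-SVP does, which would make it about -11 kcal/mol for this step. At ωB97M-V/def2-TZVP the median reaction energy for this step's class would be about -12 kcal/mol in place of -5.7 kcal/mol.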